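`[CH2:5]=[CH:3][CH2:2][O:6][C:1]#[N:7]`

Notes to self on the allyl cyanate rearrangement. Start with the ring: at the saddle point the reacting atoms C5, C3, C2, O6, C1 and N7 form a ring of six atoms, and every bond that changes lies in it. The whole step is `[CH2:5]=[CH:3][CH2:2][O:6][C:1]#[N:7]>>[CH2:5]([CH:3]=[CH2:2])[N:7]=[C:1]=[O:6]`.

Reading the reactant `[CH2:5]=[CH:3][CH2:2][O:6][C:1]#[N:7]`: C5 and C3 share a double bond, C3 is joined to the methylene carbon C2, C2 carries O6, and O6 carries the cyano carbon C1 with its triple bond to N7. In the product `[CH2:5]([CH:3]=[CH2:2])[N:7]=[C:1]=[O:6]` the allyl chain hangs on nitrogen through C5. So the bookkeeping goes like this. N7-C5 forms. O6-C2 breaks. C2-C3 rises to a double bond, and C3-C5 drops to a single bond. C1-O6 rises to a double bond, while N7-C1 goes from triple to double as drawn. Two sigma bonds swap ends of the allyl unit, and the pi bonds shift round the ring.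

The saddle point and the minima on both sides were optimised at B3LYP-D3(BJ)/def2-SVP in the gas phase; every other level is a single point on those same structures. Questions to keep open while reading on. How high is the barrier at the level of the geometries? What does each other functional and basis set give for the same saddle point? By how much, and in which direction, does the number move against the geometry's own level?

Convention for everything below: energies are given in electronic energy at B3LYP-D3(BJ)/def2-SVP in the gas phase, unless something else is named, and a barrier is counted from the reactant at its lowest located minimum. For the climb out of the cyanate the calculation gives a barrier of 15.6 kcal/mol in electronic energy above the reactant at its lowest located minimum at B3LYP-D3(BJ)/def2-SVP in the gas phase.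

Now the other levels, one functional after another. Changing the functional and keeping the basis set, the calculation gives a barrier of 18.6 kcal/mol in electronic energy above the reactant at its lowest located minimum at PBE0-D3(BJ)/def2-SVP//B3LYP-D3(BJ)/def2-SVP in the gas phase. Same functional with the other basis set, the result is a barrier of 16.4 kcal/mol in electronic energy above the reactant at its lowest located minimum at PBE0-D3(BJ)/def2-TZVP//B3LYP-D3(BJ)/def2-SVP in the gas phase. The third functional yields a barrier of 19.6 kcal/mol in electronic energy above the reactant at its lowest located minimum at ωB97X-D/def2-TZVP//B3LYP-D3(BJ)/def2-SVP in the gas phase.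

Reaction energies, in the same order. At the level of the geometries the calculation gives a reaction energy of -31.0 kcal/mol in electronic energy between the separate, relaxed molecules of the two sides at B3LYP-D3(BJ)/def2-SVP in the gas phase. Next comes a reaction energy of -33.2 kcal/mol in electronic energy between the separate, relaxed molecules of the two sides at PBE0-D3(BJ)/def2-SVP//B3LYP-D3(BJ)/def2-SVP in the gas phase. Then the calculation gives a reaction energy of -30.6 kcal/mol in electronic energy between the separate, relaxed molecules of the two sides at PBE0-D3(BJ)/def2-TZVP//B3LYP-D3(BJ)/def2-SVP in the gas phase. The remaining level gives a reaction energy of -29.4 kcal/mol in electronic energy between the separate, relaxed molecules of the two sides at ωB97X-D/def2-TZVP//B3LYP-D3(BJ)/def2-SVP in the gas phase.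

Finally the shifts of the barrier, which are what I want to remember for this saddle point. According to the calculation, going from B3LYP-D3(BJ)/def2-SVP to PBE0-D3(BJ)/def2-SVP//B3LYP-D3(BJ)/def2-SVP, in electronic energy in the gas phase, raises the barrier, counted from the reactant at its lowest located minimum, by 3.0 kcal/mol. For the second single point, going from B3LYP-D3(BJ)/def2-SVP to PBE0-D3(BJ)/def2-TZVP//B3LYP-D3(BJ)/def2-SVP, in electronic energy in the gas phase, moves the barrier, counted from the reactant at its lowest located minimum, by 0.8 kcal/mol, which counts as about the same. For the third, going from B3LYP-D3(BJ)/def2-SVP to ωB97X-D/def2-TZVP//B3LYP-D3(BJ)/def2-SVP, in electronic energy in the gas phase, raises the barrier, counted from the reactant at its lowest located minimum, by 4.0 kcal/mol.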